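`O=c1o[cH:7][cH:2][cH:6][c:9]1F.CS[C:5]#[C:3]C>>CS[C:5]1=[C:3](C)[C@:9]2(F)C(=O)O[C@H:7]1[CH:2]=[CH:6]2`

`O=c1o[cH:7][cH:2][cH:6][c:9]1F.CO[C:5]#[C:3]C>>CO[C:5]1=[C:3](C)[C@:9]2(F)C(=O)O[C@H:7]1[CH:2]=[CH:6]2`

Taken from left to right as drawn, the one reaction is a Diels-Alder reaction of a 2-pyrone with an alkyne and so is the other.

The methylthio member carries a methylthio group on C5 where the methoxy member carries a methoxy group, and that is the single change between them. The left-hand side of each reaction holds two molecules: a pyrone and an alkyne. The pyrone ring runs from the carbonyl carbon through the ring oxygen to C7, C2, C6 and C9, and C9 bears fluorine. The alkyne has a triple bond between C3 and C5, with a methyl group on C3. The right-hand side is one bridged bicyclic molecule: a six-membered carbon ring spanned by a bridge of the carbonyl carbon and the ring oxygen. Two new bonds form, C9-C3 and C7-C5. C3-C5 is a triple bond on the left-hand side and a double bond on the right-hand side. C2-C7 drops to a single bond, C9-C6 drops to a single bond, and C6-C2 rises to a double bond. No pair of atoms bonded on the left-hand side is unbonded on the right-hand side. The changed group sits directly on an atom whose bonds change: on the left-hand side C5 is an alkyne carbon, and on the right-hand side it is a ring carbon double-bonded to C3 and bonded to C7.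

The structures of reactants and products were optimised once, in the gas phase, and both media use them; the reaction energies compared are electronic ones, from the single level B3LYP-D3(BJ)/def2-SVP; a reaction energy is, for both members, the difference between the separate, relaxed molecules of the two sides, left-hand side subtracted from right-hand side; lower means more negative or less positive, and a lower member is named only where the two differ by more than 1.0 kcal/mol.

Taken in the gas phase, the reaction energy is -38.8 kcal/mol in the methylthio member's case and -43.7 kcal/mol in the methoxy member's, so that the methoxy member lies 4.9 kcal/mol lower.

For the reaction energy in a conductor-like polarizable continuum model of toluene the calculation returns -37.7 kcal/mol for the methylthio member and -42.8 kcal/mol for the methoxy member; the two differ by 5.1 kcal/mol, with the methoxy member the lower.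

On paper, the methoxy member's reaction forwards and the methylthio member's backwards add up to an exchange, whose energy is the methoxy member's reaction energy less the methylthio member's.

Between the gas phase and the conductor-like model of toluene the shifts in reaction energy are +1.1 kcal/mol for the methylthio member, +0.9 kcal/mol for the methoxy member; with its sign, the difference is -4.9 kcal/mol before and -5.1 kcal/mol after the change, 0.2 kcal/mol apart.

From 315 reactions of this class 533 pairs were formed and counted: signs aside, the median is 1.1 kcal/mol for a reaction energy's shift and 0.3 kcal/mol for a difference's change, and 0.5 kcal/mol bounds the change in eight pairs out of ten; of 414 pairs with a lower member in the gas phase, that member is still the lower in the conductor-like model of toluene in 395, the other one in none, and the call is too close in 19; this pair was itself counted.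

Looking ahead to the next pair of this class, take the difference in the conductor-like model of toluene to be its value in the gas phase: within 0.5 kcal/mol of that value eight times out of ten; the ranking is kept in 395 of 414 ranked pairs; one reaction energy alone shifts by 1.1 kcal/mol in the median, at least double the 0.3 kcal/mol of a difference; the counts compare one setting with the other and give no verdict on the continuum model.

For this pair the rule is off by 0.2 kcal/mol, a miss within the 0.5 kcal/mol that covers eight pairs in ten; in the gas phase as in the conductor-like model of toluene, the lower reaction energy belongs to the methoxy member.

How often such an estimate holds was counted on some computed cases of the class; for further cases it may hold less often.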